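In `CC(C)/[CH:5]=[S+:7]/[O-:3].FC(F)(F)[C:2]#[CH:6]>>CC(C)[C@H:5]1[S:7][O:3][C:2](C(F)(F)F)=[CH:6]1` the isopropyl group sits on C5, the carbon doubly bonded to S7. In the other member, `[O-:3]/[S+:7]=[CH:5]/c1cccc(C(F)(F)F)c1`, a 3-(trifluoromethyl)phenyl ring sits on that same carbon. Both partners meet `[CH:6]#[C:2]C(F)(F)F`, whose C2 carries a trifluoromethyl group and whose C6 carries a hydrogen. The varied group stands directly on an atom that gains a bond. C5-C6 forms and O3-C2 forms, closing a five-membered ring of C5, S7, O3, C2 and C6. C5-S7 drops to a single bond, and C6-C2 drops to a double bond.

From the structures one would expect the aryl ring to conjugate with the carbon-sulfur double bond and stabilize the reactant. Part of that stabilization would be given up as C5 turned tetrahedral. The forecaster reasoned that the meta trifluoromethyl group would drain electron density from C5 and leave a weaker nucleophile toward the alkyne. The isopropyl group was expected to donate electrons and to leave the dipole unconjugated. The forecaster concluded that the isopropyl member would have the lower barrier, and it guessed a size for the gap.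

Energies are given in electronic energy at ωB97M-V/def2-TZVP//B3LYP-D3(BJ)/def2-SVP in the gas phase, unless something else is named, and a barrier is counted from the separated molecules. The blind forecast that the isopropyl member would have the lower barrier does not hold: the barrier in electronic energy above the separated molecules at ωB97M-V/def2-TZVP//B3LYP-D3(BJ)/def2-SVP in the gas phase for the isopropyl member, 19.2 kcal/mol, is higher than that for the 3-(trifluoromethyl)phenyl member, 17.3 kcal/mol. As to the size of the gap, the blind forecast of 2.0 kcal/mol for the gap by which the isopropyl member would lie below the other, both barriers taken in electronic energy above the separated molecules at ωB97M-V/def2-TZVP//B3LYP-D3(BJ)/def2-SVP in the gas phase, came out 3.9 kcal/mol too large. Set side by side, the barrier in electronic energy above the separated molecules at ωB97M-V/def2-TZVP//B3LYP-D3(BJ)/def2-SVP in the gas phase of the 3-(trifluoromethyl)phenyl member lies 1.9 kcal/mol below that of the isopropyl member.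

The two transition states come next. The charges are IAO charges and the bond orders are of Wiberg's kind, in the IAO basis, at B3LYP-D3(BJ)/def2-SVP. The group on C5 directs attention to C5-C6, then to O3-C2, then to the charges on the atoms of the closing ring. The two members are about the same in the share of its change in bond order that C5-C6 has made, the share of its change in bond order that O3-C2 has made, the charge on C5, the charge on O3, the charge on C6 and the charge on C2, all at the transition state. For the place of the saddle point on the path, the transition state is early in both members. The step ends in the five-membered ring, and the reaction energy in electronic energy between the separate, relaxed molecules of the two sides at ωB97M-V/def2-TZVP//B3LYP-D3(BJ)/def2-SVP in the gas phase for the isopropyl member, -57.6 kcal/mol, and that for the 3-(trifluoromethyl)phenyl member, -56.6 kcal/mol, are about the same. The method used for the geometries offers a second view of the two barriers: the barrier in electronic energy above the separated molecules at B3LYP-D3(BJ)/def2-SVP in the gas phase for the isopropyl member, 9.2 kcal/mol, and that for the 3-(trifluoromethyl)phenyl member, 8.5 kcal/mol, are about the same.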